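`C/[C:6](O)=[C:8](/N)[CH:7]=[O:2]`

Four atoms carry all of the change: C6, C8, C7 and O2, and at the saddle point they form a ring of four. I start from `C/[C:6](O)=[C:8](/N)[CH:7]=[O:2]`. C6 bears a methyl group and a hydroxyl group. C8 bears the amino group. C7 is the aldehyde carbon, and O2 is its oxygen. The chain runs C6, C8, C7, O2. The product is `C[C@@:6]1(O)[O:2][CH:7]=[C:8]1N`.

I go bond by bond. C6-O2 forms, and that joins the two ends of the chain. C6-C8 drops to a single bond. C8-C7 rises to a double bond. C7-O2 drops to a single bond. No atom leaves and no hydrogen moves. C6 ends with four single bonds: to the methyl group, to the hydroxyl group, to C8 and to O2. That settles the step.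

The saddle point and the minima on both sides of it were optimised at B3LYP-D3(BJ)/def2-SVP. Every other level is a single point on those geometries.

Now my questions. How high is the climb at the geometry's own level? What do the other levels give for it? How much does the dispersion term matter to it? What does the step cost from end to end?

I fix the convention before any energy: barriers are counted from the minimum at the reactant end of the path; unless something else is named they are given in electronic energy, in the gas phase, at B3LYP-D3(BJ)/def2-SVP.

Barriers come next, and the calculation gives them side by side: on the geometries optimised at B3LYP-D3(BJ)/def2-SVP, the saddle point's and those of the minima on both sides, the barrier in electronic energy above the minimum at the reactant end of the path in the gas phase comes to 46.0 kcal/mol at B3LYP-D3(BJ)/def2-SVP, 45.9 kcal/mol at B3LYP/def2-SVP and 45.9 kcal/mol at M06-2X/def2-TZVP.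

Then the energy between the two ends. At the geometry's own level the calculation gives a reaction energy of 31.5 kcal/mol in electronic energy between the minima at the two ends of the path at B3LYP-D3(BJ)/def2-SVP in the gas phase. With the dispersion term left out it gives a reaction energy of 31.0 kcal/mol in electronic energy between the minima at the two ends of the path at B3LYP/def2-SVP//B3LYP-D3(BJ)/def2-SVP in the gas phase. The third level gives a reaction energy of 25.9 kcal/mol in electronic energy between the minima at the two ends of the path at M06-2X/def2-TZVP//B3LYP-D3(BJ)/def2-SVP in the gas phase.

Now the shifts of the barrier, in that order of levels. For the dispersion term the calculation says that at B3LYP-D3(BJ)/def2-SVP, in electronic energy, the D3(BJ) dispersion term moves the barrier, counted from the minimum at the reactant end of the path, by 0.1 kcal/mol, which counts as about the same. For the third level it says that, set against B3LYP-D3(BJ)/def2-SVP, M06-2X/def2-TZVP//B3LYP-D3(BJ)/def2-SVP moves the barrier, counted from the minimum at the reactant end of the path, by 0.1 kcal/mol, which counts as about the same, both in electronic energy in the gas phase.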